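Which ring of atoms do the bonds change in, for the step `C[C@@:3](c1ccc(F)cc1)([CH3:6])[O:1][CH:2]=[O:5]>>C[C:3](c1ccc(F)cc1)=[CH2:6].[O:1]=[CH:2][OH:5]`?

The step drawn here, read from left to right, is an ester pyrolysis (syn elimination of an acid from a carboxylic or carbonic ester).

At the saddle point the reacting atoms form a ring of six atoms. Going round it, they are C3, O1, C2, O5, H6 and C6, and C6 closes back onto C3. Every bond that changes in this step is a link of that ring.

What is the starting molecule? The reactant `C[C:3]([CH3:6])([O:1][CH:2]=[O:5])c1ccc(F)cc1` is a formate ester of a tertiary alcohol. The ester oxygen O1 joins the formyl carbon C2 to the tertiary carbon C3. C2 has a double bond to O5 and carries one hydrogen of its own. C3 has four single bonds: to O1, to the methyl carbon C6, to a second methyl group and to a fluorophenyl ring.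

What comes out at the other end? The one molecule gives two. The alkene `[CH2:6]=[C:3](C)c1ccc(F)cc1` holds C3 and C6, now joined by a double bond, with C6 as a methylene end. The second product, `[O:1]=[CH:2][OH:5]`, is formic acid: it holds C2, O1 and O5, and the former H6 now sits on O5.

Which bonds form and which break? One bond forms, H6-O5. Two bonds break, H6-C6 and C3-O1. H6 thus passes from C6 to O5, and the tertiary carbon parts from the ester oxygen. The three remaining links of the ring change their order. C6-C3 rises to a double bond. O1-C2 rises to a double bond. C2-O5 drops to a single bond. The old double bond of the formyl group therefore ends up between C2 and O1.

What does the step bear at its reacting atoms? C3 carries the second methyl group and the fluorophenyl ring, and no hydrogen. The fluorine stands on that ring para to C3. C6 carries two hydrogens besides H6. C2 carries its one hydrogen. O1 and O5 carry nothing beyond the bonds already named.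

At B3LYP-D3(BJ)/def2-SVP in the gas phase: electronic energies, counted from the minimum at the reactant end of the path; a bond's progress is the share made of its change in Wiberg bond order between the path's two ends. The step has a barrier of 37.4 kcal/mol and a reaction energy of +7.5 kcal/mol. The saddle point in numbers: H6-O5 1.44 Å (bond order 0.27), H6-C6 1.23 Å (bond order 0.58) and C3-O1 2.29 Å (bond order 0.18).

51%: so far, on the mean, the three forming and breaking bonds have come at the saddle point; over 68 steps of the class, computed alike, the median is 53%, and the middle eight tenths run from 50% to 55%: this step lies at the lower edge of that span, within a point of its end. Cut in two at their median reaction energy, +9.2 kcal/mol, these steps part so: the less uphill half has its saddle points at a median of 52%, the other half at 54%: 2 points apart, the less uphill half the less far along, but step by step the tie is weak (a correlation of +0.36 between reaction energy and progress; under +0.50): in this class the two halves do not part clearly; this step is of the less uphill half. Its class beside two others computed alike, in the order of their median reaction energies; each gives that median and the median of how far the bonds have come at the saddle points: 151 steps of the kind a 1,3-dipolar cycloaddition of a nitrile imine to an alkyne: -107.7 kcal/mol, 15%; 96 steps of the kind a Wolff rearrangement: -23.2 kcal/mol, 40%; this step's own class, 68 steps: +9.2 kcal/mol, 53%. In this step's class the bonds have come within 3 points of the class's median in eight of ten or more of the steps: so much to allow for on a next step of the class. At the more reliable ωB97M-V/def2-TZVP the median reaction energy for the Wolff rearrangement would be about -33 kcal/mol in place of -23.2 kcal/mol.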